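`N#Cc1cccc([N:9]=[N+:1]=[N-:2])c1.C[C:5](CC#N)=[CH2:8]`

Look at the ring of five atoms in which the bonds change: N9, N1, N2, C8 and C5. Here is the step as drawn, with those atoms labelled: `N#Cc1cccc([N:9]=[N+:1]=[N-:2])c1.C[C:5](CC#N)=[CH2:8]>>C[C@:5]1(CC#N)[N:9](c2cccc(C#N)c2)[N:1]=[N:2][CH2:8]1`. As drawn, from left to right, this step is a 1,3-dipolar cycloaddition of an azide to an alkene.

Now read the structures. N9 carries the benzene ring with its cyano group, and N1 and N2 complete the azide chain. C5 carries a methyl group and a cyanomethyl group, and C8 is the methylene end of the alkene. Which bonds must change? Two bonds form, N9-C5 and N2-C8. C5-C8 drops to a single bond, and N9-N1 drops to a single bond. The product is a ring of five atoms, with N1 and N2 joined by a double bond.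

So how high is the barrier? And what do we mean by that word, when one saddle point carries several numbers? Which kind of energy stands behind each number, and which level of theory?

For everything that comes now, unless the sentence names something else, read every energy as electronic energy at ωB97M-V/def2-TZVP on geometries from B3LYP-D3(BJ)/def2-SVP in the gas phase and every barrier as measured from the separated molecules. Start from the bare electronic energy, where the calculation gives an 18.5 kcal/mol barrier above the separated molecules, in electronic energy at ωB97M-V/def2-TZVP//B3LYP-D3(BJ)/def2-SVP in the gas phase.

Now bring in the vibrations, one term at a time. With zero-point energy included, the saddle point carries a 19.4 kcal/mol barrier above the separated molecules, in electronic energy with zero-point energy at ωB97M-V/def2-TZVP//B3LYP-D3(BJ)/def2-SVP in the gas phase. What about enthalpy? The same structures yield an 18.9 kcal/mol barrier above the separated molecules, in enthalpy at ωB97M-V/def2-TZVP//B3LYP-D3(BJ)/def2-SVP in the gas phase.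

The free energy of activation is the free-energy difference between the transition state and the separated molecules, the quantity that enters a rate constant. Take the harmonic treatment at the standard pressure, and you get a 32.6 kcal/mol barrier above the separated molecules, in free energy (harmonic, 1 atm) at ωB97M-V/def2-TZVP//B3LYP-D3(BJ)/def2-SVP in the gas phase. Treat the low modes differently, and the calculation arrives at a 33.6 kcal/mol barrier above the separated molecules, in free energy (low modes after Grimme, 1 atm) at ωB97M-V/def2-TZVP//B3LYP-D3(BJ)/def2-SVP in the gas phase.

What happens when you change the standard state? With harmonic modes, you now have a 30.8 kcal/mol barrier above the separated molecules, in free energy (harmonic, 1 M) at ωB97M-V/def2-TZVP//B3LYP-D3(BJ)/def2-SVP in the gas phase. With the low modes handled as before, the figure is a 31.7 kcal/mol barrier above the separated molecules, in free energy (low modes after Grimme, 1 M) at ωB97M-V/def2-TZVP//B3LYP-D3(BJ)/def2-SVP in the gas phase.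

Next, keep the structures and change the method. What does each level give? One set of structures, the saddle point and the minima on both sides as optimised at B3LYP-D3(BJ)/def2-SVP, gives a barrier in electronic energy above the separated molecules in the gas phase of 11.8 kcal/mol at B3LYP-D3(BJ)/def2-SVP, 16.8 kcal/mol at ωB97X-D/6-311+G(d,p), 20.4 kcal/mol at ωB97X-D/def2-TZVP and 18.5 kcal/mol at ωB97M-V/def2-TZVP. How far does the barrier move from the level of the geometries? In electronic energy in the gas phase, the change from B3LYP-D3(BJ)/def2-SVP to ωB97X-D/6-311+G(d,p)//B3LYP-D3(BJ)/def2-SVP raises the barrier, counted from the separated molecules, by 5.0 kcal/mol. Likewise, in electronic energy in the gas phase, the change from B3LYP-D3(BJ)/def2-SVP to ωB97X-D/def2-TZVP//B3LYP-D3(BJ)/def2-SVP raises the barrier, counted from the separated molecules, by 8.6 kcal/mol.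

Where does the step lead? It leads to the closed ring `C[C@@]1(CC#N)CN=NN1c1cccc(C#N)c1`. The path has a reaction energy of -20.5 kcal/mol between the minima at the two ends of the path, in electronic energy at ωB97M-V/def2-TZVP//B3LYP-D3(BJ)/def2-SVP in the gas phase. It also has a reaction energy of -16.1 kcal/mol between the minima at the two ends of the path, in electronic energy at B3LYP-D3(BJ)/def2-SVP in the gas phase.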